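I start with what is drawn. The reactant is `O=c1cc[nH]cn1`, with labels `O=[c:4]1[n:5][cH:2][nH]c[cH:3]1`. It is a ring of six atoms. C4 carries the exocyclic oxygen. On one side of C4 sits N5, on the other C3, which bears a hydrogen. N5 is joined to C2, and C2 has a hydrogen and the nitrogen with its own hydrogen as its other neighbour. The product is `O=[C:4]=[N:5][C@@H:2]1[CH:3]=CN1`. Here the ring has four atoms, and C2 carries the group made of N5, C4 and the oxygen as a chain outside the ring.

Now the bonds. C3-C2 forms. C4-C3 breaks. So C3 moves from one neighbour of N5 to the other, and C2, N5, C4 and C3 are the reacting atoms. I commit to that and go on.

What would one say from the structures alone? The forecaster reasoned that the delocalised six-membered ring is given up for a small ring, and it reasoned that this should cost a great deal of energy. The forecaster concluded that the transition state should be late. The forecaster argued that C4-C3 would have to stretch before C3 could come within reach of C2, so that the breaking bond should change before the forming one. The forecaster pictured a path in two stages, a stretch that would be followed by the closure.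

Now I walk the path. I need conventions. For the energies, barriers are counted from the minimum at the reactant end of the path; unless something else is named they are given in electronic energy, in the gas phase, at B3LYP-D3(BJ)/def2-SVP. For the bonds, by bond order is meant the Wiberg bond order in the IAO basis.

I go straight to the top of the path and look at both carbon-carbon contacts of C3 there. In the calculation, at 40% of the stretch of the path in which the bonds change the electronic energy at B3LYP-D3(BJ)/def2-SVP in the gas phase is 92.4 kcal/mol above the minimum at the reactant end of the path, with C3-C2 at 1.91 Å (bond order 0.50), C4-C3 at 1.65 Å (0.76). Where does this lie on the way? The transition state comes at 40% of the stretch of the path in which the bonds change. On the position: the blind forecast that the transition state would be late does not hold: judged by how far the bond changes have come, the transition state is early.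

How high is it? The calculation finds a barrier in electronic energy above the minimum at the reactant end of the path at B3LYP-D3(BJ)/def2-SVP in the gas phase that comes to 92.4 kcal/mol. With the second method on the same geometry I get a barrier in electronic energy above the minimum at the reactant end of the path at ωB97M-V/def2-TZVP//B3LYP-D3(BJ)/def2-SVP in the gas phase that comes to 87.8 kcal/mol. The blind forecast of 78.0 kcal/mol for the barrier in electronic energy above the minimum at the reactant end of the path at B3LYP-D3(BJ)/def2-SVP in the gas phase lies 14.4 kcal/mol under the calculated value.

Next question: which of the two bonds of C3 is the one that moves? I check each bond's midpoint. C3-C2 is half changed at 41% of the stretch of the path in which the bonds change. C4-C3 is half changed at 62% of that stretch. Now the sequence. The blind forecast that C4-C3 would change before C3-C2 along the path does not hold: along the path C3-C2 changes before C4-C3.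

And does the path show separate phases? The forecast that the path would run in two stages does not hold: the path has a single stage.

What remains is the product end. I look at the four-membered ring and at the distance from C3 to the departing C4. There, at 98% of the stretch of the path in which the bonds change the electronic energy at B3LYP-D3(BJ)/def2-SVP in the gas phase is 60.8 kcal/mol above the minimum at the reactant end of the path, with C3-C2 at 1.54 Å (bond order 0.97), C4-C3 at 2.20 Å (0.12).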